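The cyanomethyl member: `N#CC/[N:4]=[CH:8]/[C:9]1=[C:1]([CH3:6])CCCC1>>N#CC[NH:4]/[CH:8]=[C:9]1/CCCC[C:1]1=[CH2:6]`. The 3-furyl member: `c1cc(/[N:4]=[CH:8]/[C:9]2=[C:1]([CH3:6])CCCC2)co1>>c1cc([NH:4]/[CH:8]=[C:9]2/CCCC[C:1]2=[CH2:6])co1`. The pair shown is made of two reactions of a single class: each time, from left to right as drawn, a [1,5] sigmatropic shift of hydrogen from a methyl group, cis to the imine carbon and facing the lone pair of nitrogen, to the nitrogen of a 1-azadiene, giving a dienamine.

One group separates the two structures: the group on N4, which is cyanomethyl in the cyanomethyl member and 3-furyl in the 3-furyl member. On the left-hand side of each reaction stands an imine: N4 is doubly bonded to C8, C8 is joined to C9, and C9 is doubly bonded to C1 in a six-membered carbon ring, with C1 carrying the methyl carbon C6 that holds H6. On the right-hand side stands the dienamine, with the former H6 on N4 and C6 as a terminal methylene on the ring. In both reactions the N4-H6 bond forms and the H6-C6 bond breaks. C6-C1 rises to a double bond, and C9-C8 rises to a double bond. C1-C9 drops to a single bond, and C8-N4 drops to a single bond. The changed group stands directly on N4, an atom whose bonds change, on each side of each reaction. The cyanomethyl member joins it to N4 through a methylene carbon that bears the cyano group; the 3-furyl member joins it through a carbon of the furan ring.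

The structures of reactants and products were optimised once, in the gas phase, and both media use them; both reaction energies are defined alike: the difference between the reactant and the product, each at its lowest located minimum, with the left-hand side subtracted; two reaction energies within 1.0 kcal/mol of each other are too close to call; otherwise the more negative one is named as the lower; the reaction energies compared are electronic ones, from the single level B3LYP-D3(BJ)/def2-SVP. In the gas phase the cyanomethyl member shows a reaction energy of 3.6 kcal/mol, the 3-furyl member one of 4.2 kcal/mol; neither is named as the lower, since 0.6 kcal/mol is too close to call. In a conductor-like polarizable continuum model of acetonitrile the reaction energy of the cyanomethyl member is 1.9 kcal/mol and that of the 3-furyl member 3.5 kcal/mol, so that the cyanomethyl member lies 1.6 kcal/mol lower. Run the 3-furyl member's reaction forwards and the cyanomethyl member's backwards, on paper: the energy of that exchange is the 3-furyl member's reaction energy less the cyanomethyl member's. Putting the conductor-like model of acetonitrile in place of the gas phase shifts the cyanomethyl member's reaction energy by -1.7 kcal/mol and the 3-furyl member's by -0.7 kcal/mol; that takes the difference from +0.6 kcal/mol to +1.6 kcal/mol: a change of 1.0 kcal/mol. For 146 counted pairs from 120 reactions of the class, 0.9 kcal/mol is the median size of a difference's change, 0.7 kcal/mol that of a reaction energy's shift; in eight pairs out of ten the change is 1.9 kcal/mol or less; a lower member is named in the gas phase in 95 pairs; in the conductor-like model of acetonitrile that member stays lower in 87, gives way in none, and the call is too close in 8; this pair is one of the pairs counted for the class. Looking ahead to the next pair of this class, carry the difference in the gas phase over unchanged; eight times out of ten the difference in the conductor-like model of acetonitrile lies within 1.9 kcal/mol of that; the ranking is kept in 87 of 95 ranked pairs; single reaction energies are shifted no more than differences in this class: 0.7 kcal/mol against 0.9 kcal/mol in the median; whether the continuum model is right in itself, these counts do not say. For this pair the rule is off by 1.0 kcal/mol, a miss within the 1.9 kcal/mol that covers eight pairs in ten; in the gas phase no lower member can be named, while in the conductor-like model of acetonitrile the cyanomethyl member lies lower.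

How often such an estimate holds was counted on some computed cases of the class; for further cases it may hold less often.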